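A methoxy group and a two-carbon chain ending in an acetate ester sit side by side on the one ring carbon of the diazirine, as the drawn reaction shows: `CC(=O)OCC[C@@:4]1([O:7]C)[N:6]=[N:8]1>>CC(=O)OCC[C:4][O:7]C.[N:6]#[N:8]`. The step drawn here, read from left to right, is a loss of dinitrogen from a diazirine to a carbene. The reactant `C[O:7][C:4]1(CCOC(C)=O)[N:6]=[N:8]1` contains a three-membered ring of one carbon and two nitrogen atoms. Its ring atoms are C4, N6 and N8, and a double bond joins N6 to N8. Beyond N6 and N8, C4 is bonded to the methoxy oxygen O7 and to the first methylene carbon of the chain; the second methylene carbon carries the ester oxygen. The product side holds two separate molecules. One is the carbene `C[O:7][C:4]CCOC(C)=O`, in which C4 has two bonded neighbours: O7 and that same methylene carbon. The other is dinitrogen `[N:6]#[N:8]`, made up of N6 and N8, with a triple bond drawn between them. C4-N6 and C4-N8 break, so the ring opens. The drawing shows no new bond between atoms that were unconnected on the reactant side. No atom on either side carries a formal charge as drawn. The geometries come from B3LYP-D3(BJ)/def2-SVP and stay the same at both levels; each reaction energy is taken between the separate, relaxed molecules of the two sides; the comparison is of electronic energies in the gas phase. This step's reaction energy is 6.1 kcal/mol at B3LYP-D3(BJ)/def2-SVP and -1.6 kcal/mol at ωB97M-V/def2-TZVP, a shift of -7.7 kcal/mol; so the reaction energy changes sign with the level. Among the 107 steps counted for this class, the same change of level shifts the reaction energy by -6.2 kcal/mol in the median, by -6.8 kcal/mol to -5.3 kcal/mol in eight of ten; this step, one of those counted, lies under that span. With a further step of this class in hand, the reaction energy at ωB97M-V/def2-TZVP is estimated as the one at B3LYP-D3(BJ)/def2-SVP less 6.2 kcal/mol, allowing 0.9 kcal/mol (how far the span above reaches from its median); that margin is on the change of level alone. On this step: 6.1 kcal/mol less 6.2 kcal/mol gives -0.1 kcal/mol; the calculation at ωB97M-V/def2-TZVP has -1.6 kcal/mol; the difference, 1.5 kcal/mol, is outside the margin.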